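I start with the bonds in `C=[C:4](C)[C:3](=O)[NH:2]CN>>NC[N:2]=[C:3]=O.C=[CH:4]C`. C4-H2 forms. N2-H2 breaks. C3-C4 breaks. N2-C3 rises to a double bond.

Now I read the left side atom by atom. N2 carries H2, C3 and a methylene group that bears an amino group. C3 is the carbonyl carbon, and it is joined to C4. C4 carries a methyl group and a methylene end. So H2 has to pass from N2 to C4, and the molecule has to come apart between C3 and C4. One fragment is `NCN=C=O`. The other is `C=CC`. I commit to that picture of the step.

At the saddle point, the reacting atoms form a ring of four atoms: H2, N2, C3 and C4. That saddle point and the minima on both sides were optimised at B3LYP-D3(BJ)/def2-SVP in gas phase. The other two levels, B3LYP/def2-SVP and M06-2X/def2-TZVP, are single points on those structures.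

Three questions are open. How high is the barrier at each level? What reaction energy does each level give? How far does each level stand from the one that made the structures?

Unless something else is named, an energy here is an electronic energy at B3LYP-D3(BJ)/def2-SVP in the gas phase, and a barrier is counted from the minimum at the reactant end of the path. I start where the structures were made, and the calculation gives a barrier in electronic energy above the minimum at the reactant end of the path at B3LYP-D3(BJ)/def2-SVP in the gas phase that comes to 78.4 kcal/mol. Next comes a barrier in electronic energy above the minimum at the reactant end of the path at B3LYP/def2-SVP//B3LYP-D3(BJ)/def2-SVP in the gas phase that comes to 78.0 kcal/mol. My third number is a barrier in electronic energy above the minimum at the reactant end of the path at M06-2X/def2-TZVP//B3LYP-D3(BJ)/def2-SVP in the gas phase that comes to 82.1 kcal/mol.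

Now the other end of the path, in the same order of levels. I write down a 16.3 kcal/mol reaction energy in electronic energy between the minima at the two ends of the path at B3LYP-D3(BJ)/def2-SVP in the gas phase. Beside it I put a 15.0 kcal/mol reaction energy in electronic energy between the minima at the two ends of the path at B3LYP/def2-SVP//B3LYP-D3(BJ)/def2-SVP in the gas phase. The third entry is a 16.9 kcal/mol reaction energy in electronic energy between the minima at the two ends of the path at M06-2X/def2-TZVP//B3LYP-D3(BJ)/def2-SVP in the gas phase.

That leaves the shifts of the barrier, and I keep the order. I take the dispersion term on its own: at B3LYP-D3(BJ)/def2-SVP, in electronic energy, the D3(BJ) dispersion term moves the barrier, counted from the minimum at the reactant end of the path, by 0.4 kcal/mol, which counts as about the same. Then I turn to the last level: set against B3LYP-D3(BJ)/def2-SVP, M06-2X/def2-TZVP//B3LYP-D3(BJ)/def2-SVP raises the barrier, counted from the minimum at the reactant end of the path, by 3.7 kcal/mol, both in electronic energy in the gas phase.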